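On seeing the structures, the forecaster thought of a proton passing between two neighbouring nitrogen atoms of one molecule. The reactant `Nc1cc([NH2:4])[nH:7]c1` carries H7 on the ring nitrogen N7, and the amino nitrogen N4 stands on the ring carbon next to N7. In the product `Nc1c[c-]([NH3+:4])[n:7]c1` that hydrogen sits on N4, which is drawn with a positive formal charge, and the ring carbon that bears it is drawn with a negative one. N7-H7 breaks and N4-H7 forms. The reacting atoms, with the carbon between the two nitrogen atoms, close a ring of four atoms at the transition state.

The forecaster reasoned that in so small a ring the two nitrogen atoms could not line up with the hydrogen between them. It expected both partial bonds to be weak and stretched at the saddle point. The forecaster argued that the breaking bond would get little compensation from the forming one, so that the barrier should be very high. The forecaster judged that the product, with its separated charges and no surrounding medium to support them, would lie high above the reactant. It also thought that the second amino group would make the negatively charged ring still costlier. The forecaster concluded that the transition state should be late, and it expected the bond to N4 to be the tighter of the two partial bonds there.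

The geometry comes before the energies. The calculation starts from an N7-H7 distance of 1.01 Å at the reactant end of the path and ends with an N4-H7 distance of 1.03 Å at the product end of the path. Between these two minima the path has a single stage. At the saddle point the calculation gives 1.28 Å for N4-H7 and 1.41 Å for N7-H7 at the transition state, and the structure there has a single imaginary frequency of 1613i cm-1. In that vibration the hydrogen moves between its two partners: N7-H7 makes up 52% of the stretching of the two forming and breaking bonds in the imaginary mode.

How far has each bond changed at that point? For what follows, bond orders are Wiberg bond orders in the IAO basis and charges are IAO charges, at B3LYP-D3(BJ)/def2-SVP. The calculation gives a bond order of 0.48 for N4-H7 at the transition state and a bond order of 0.39 for N7-H7. In terms of progress, the two forming and breaking bonds have made 58% of their change in bond order on average, and at the transition state, N7-H7 and N4-H7 are about equally far along. The charge on the migrating atom goes from a charge of 0.27 e on H7 at the reactant end of the path to a charge of 0.29 e on H7 at the transition state.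

The question of height remains, and a convention is needed for it: energies are given in electronic energy at ωB97M-V/def2-TZVP//B3LYP-D3(BJ)/def2-SVP in the gas phase, unless something else is named, and a barrier is counted from the minimum at the reactant end of the path. For the transfer of H7 the calculation gives a barrier of 53.0 kcal/mol in electronic energy above the minimum at the reactant end of the path at ωB97M-V/def2-TZVP//B3LYP-D3(BJ)/def2-SVP in the gas phase. For the product ylide as drawn it gives a reaction energy of 38.0 kcal/mol in electronic energy between the minima at the two ends of the path at ωB97M-V/def2-TZVP//B3LYP-D3(BJ)/def2-SVP in the gas phase.

The guesses can now be taken one at a time. On the forming bond, the blind forecast of 1.24 Å for N4-H7 at the transition state came out 0.04 Å too short, which counts as a hit. On the breaking bond, the forecast of 1.38 Å for N7-H7 came out 0.03 Å too short, which counts as a hit. On the place of the saddle point along the path, the blind forecast that the transition state would be late does not hold: the saddle point is central. On the energy, the blind forecast of 64.0 kcal/mol for the barrier in electronic energy above the minimum at the reactant end of the path at ωB97M-V/def2-TZVP//B3LYP-D3(BJ)/def2-SVP in the gas phase came out 11.0 kcal/mol too high.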